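What the forecaster could see was the drawing of the step, its changing bonds, the level and the medium; it could see no number of the calculation. The step as drawn is `CN(C)C(=O)[C:9]1=[CH:2][C@H:3]2[O:5][C:6](=O)[C@:8]1(C(F)(F)F)[CH:10]=[CH:11]2>>O=[C:6]=[O:5].CN(C)C(=O)[c:9]1[c:8](C(F)(F)F)[cH:10][cH:11][cH:3][cH:2]1`. On the left side, a six-membered carbon ring runs through C9, C2, C3, C11, C10 and C8, with double bonds between C9 and C2 and between C10 and C11. C9 bears the dimethylamide group, and C8 bears the trifluoromethyl group. C3 carries one hydrogen. A lactone bridge spans the ring from C3 to C8: O5 is attached to C3, C6 is attached to C8, and O5 and C6 are joined to each other, with C6 also bearing a carbonyl oxygen. On the right side stand carbon dioxide, made of C6, O5 and the carbonyl oxygen, and a benzene ring that keeps both substituents on the neighbouring carbons C9 and C8. Two bonds break, C8-C6 and C3-O5, and the bridge leaves as one molecule.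

As drawn, from left to right, this step is a retro-Diels-Alder loss of carbon dioxide from the bicyclic adduct of a 2-pyrone and an alkyne.

From the structures alone, the forecaster judged the driving force to be large. It reasoned that a benzene ring and a free small molecule would stand on the product side. The forecaster concluded that a step with so large a driving force should have an early transition state resembling the reactant. It reasoned that the forming diene could spread the positive character developing at C3, so C3-O5 should give way readily. The forecaster thought C8-C6 stronger and less polarizable, and it expected that bond to lag yet to show the larger separation because a carbon-carbon bond would be longer to begin with. The forecaster reasoned that the same driving force should hold the free-energy barrier down.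

The optimised structures take up the lengths. The calculation has C8-C6 at 1.56 Å at the reactant end of the path and C8-C6 at 1.77 Å at the transition state. The forecast of 2.25 Å for C8-C6 came out 0.48 Å too long. Across the bridge, the optimised path has C3-O5 at 1.47 Å at the reactant end of the path and C3-O5 at 1.92 Å at the transition state. The forecast of 2.05 Å for C3-O5 came out 0.13 Å too long, which counts as a hit.

How far have the bonds come by then? Here bond orders are Wiberg bond orders in the IAO basis and charges are IAO charges, at B3LYP-D3(BJ)/def2-SVP. The two bridge bonds stand as C8-C6 with a bond order of 0.63 at the transition state and C3-O5 with a bond order of 0.44. Inside the bridge, the computed structure shows O5-C6 with a bond order of 1.41. In the ring it shows C10-C11 with a bond order of 1.73 and C9-C2 with a bond order of 1.68. C8-C6 has made 29% of its change in bond order, and C3-O5 has made 50% of its change in bond order. On average the two breaking bonds stand at 39% of their change in bond order. The blind forecast that the transition state would be early holds: the saddle point is early. C3-O5 is further along than C8-C6 at the transition state, and along the path the bonds change in one stage. On the departing bridge, O5 shows a charge of -0.33 e on O5 at the reactant end of the path and a charge of -0.40 e on O5 at the transition state. Its neighbour C6 shows a charge of 0.51 e on C6 at the reactant end of the path and a charge of 0.52 e on C6 at the transition state.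

The remaining question is how high the path climbs. Energies enter at this point, and what follows is free energy (low modes after Grimme, 1 M) at ωB97M-V/def2-TZVP on geometries from B3LYP-D3(BJ)/def2-SVP in the gas phase wherever nothing else is named, with each barrier counted from the reactant at its lowest located minimum. For the step as a whole the calculation has a reaction energy in free energy (low modes after Grimme, 1 M) between the separate, relaxed molecules of the two sides at ωB97M-V/def2-TZVP//B3LYP-D3(BJ)/def2-SVP in the gas phase that comes to -57.5 kcal/mol. Going from the gas phase to the SMD (solvation model based on density) continuum model of acetonitrile at B3LYP-D3(BJ)/def2-SVP, in electronic energy, moves the barrier, counted from the reactant at its lowest located minimum, by 0.9 kcal/mol, which counts as about the same. Going from the gas phase to the SMD (solvation model based on density) continuum model of toluene at B3LYP-D3(BJ)/def2-SVP, in electronic energy, moves the barrier, counted from the reactant at its lowest located minimum, by 0.4 kcal/mol, which counts as about the same. Keeping the structures of the saddle point and of the minima on both sides as B3LYP-D3(BJ)/def2-SVP gave them, the barrier in free energy (low modes after Grimme, 1 M) above the reactant at its lowest located minimum in the gas phase is 12.4 kcal/mol at B3LYP-D3(BJ)/def2-SVP, 17.4 kcal/mol at M06-2X/6-311+G(d,p), 15.9 kcal/mol at ωB97X-D/6-311+G(d,p), 17.7 kcal/mol at ωB97X-D/def2-SVP and 17.4 kcal/mol at ωB97M-V/def2-TZVP. The blind forecast of 24.0 kcal/mol for the barrier in free energy (low modes after Grimme, 1 M) above the reactant at its lowest located minimum at ωB97M-V/def2-TZVP//B3LYP-D3(BJ)/def2-SVP in the gas phase came out 6.6 kcal/mol too high.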